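Which bonds change in this step, and what does its barrier come to in two kinds of calculation on one set of geometries? In `O=C(C[S:7][O:6][CH2:8][C:2]#[CH:3])C(F)(F)F>>O=C(C[S@:7]([CH:3]=[C:2]=[CH2:8])=[O:6])C(F)(F)F`, the sulfur S7 on the left bears a methylene group that leads to a carbonyl carbon carrying the trifluoromethyl group. The step drawn here, read from left to right, is a [2,3]-sigmatropic rearrangement of a propargylic sulfenate to an allenyl sulfoxide. The second substituent on S7 is O6, which links the sulfur to the methylene carbon C8. The sulfur in the reactant holds just these two single bonds. C8 bears two hydrogens and is joined to C2, and C2 is triply bonded to the terminal carbon C3, which bears one hydrogen. S7, O6, C8, C2 and C3 make up an open chain in the reactant. The ketone and the trifluoromethyl group lie outside this chain, and none of their bonds is among those that change.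

Between the two ends of the chain, C3-S7 forms as a new bond. C8-O6 breaks, which leaves the oxygen on the sulfur alone. Three other bonds change order: O6-S7 rises to a double bond, C2-C8 rises to a double bond, and C3-C2 drops to a double bond. At the saddle point the reacting atoms form a ring of five atoms: S7, O6, C8, C2 and C3. New in the product `[CH2:8]=[C:2]=[CH:3][S@:7](=[O:6])CC(=O)C(F)(F)F` are the sulfur-oxygen double bond, the sulfur-carbon bond to C3, and the allene unit C3, C2, C8, which ends in a methylene group at C8. The sulfur is drawn there with a defined configuration and still bears the methylene group on the side of the ketone.

Counted from the reactant at its lowest located minimum: electronic energies, gas phase, geometries from B3LYP-D3(BJ)/def2-SVP throughout. Between B3LYP/def2-SVP and B3LYP-D3(BJ)/def2-SVP this step's barrier moves by -2.2 kcal/mol: from 24.1 kcal/mol to 21.9 kcal/mol. In its class, 42 steps computed alike, the same change comes to -2.3 kcal/mol in the median and to between -4.0 kcal/mol and -0.5 kcal/mol in eight of ten: this step lies inside that span. What to allow for on a next step of this class computed alike: 1.8 kcal/mol around the barrier at B3LYP/def2-SVP with the class's median added, as in eight of ten or more of these steps. For this step too the sum came within the allowance: 21.8 kcal/mol, 0.1 kcal/mol from its barrier at B3LYP-D3(BJ)/def2-SVP; taken as it is, the barrier at B3LYP/def2-SVP misses that at B3LYP-D3(BJ)/def2-SVP by 2.2 kcal/mol; this step is one of the 42 steps counted.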